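How high is the barrier of this step, and how far does the number differ from level to level on one set of geometries?

In the diene `C1CC12[CH:5]=[CH:4][CH:1]=[CH:6]2`, C5 and C6 are the two ends of the diene, and each sits next to the spiro carbon that carries a three-membered ring. C4 and C1 are the inner carbons, joined to each other by a single bond as drawn. In the aldehyde `N#Cc1cccc([CH:2]=[O:8])c1`, C2 is double-bonded to O8 and carries a benzene ring, and a cyano group stands meta to C2 on that ring. The product is `N#Cc1cccc([C@H:2]2[C@H:5]3C4(CC4)[C@H:6]([CH:1]=[CH:4]3)[O:8]2)c1`. Reading the two sides against each other, C5 meets C2 and C6 meets O8. C5-C2 forms and C6-O8 forms. C2-O8 drops to a single bond, C5-C4 drops to a single bond, C1-C6 drops to a single bond, and C4-C1 rises to a double bond. The step drawn here, read from left to right, is a hetero-Diels-Alder reaction of a diene with a heterodienophile. At the saddle point the reacting atoms form a ring of six atoms, and the transition state is exo.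

The saddle point and the minima on both sides were optimised at B3LYP-D3(BJ)/def2-SVP in gas phase; every other level here is a single point on those geometries. How high does the saddle point lie, and on which side of zero does the reaction energy fall?

Energies are given in electronic energy at B3LYP-D3(BJ)/def2-SVP in the gas phase and a barrier is counted from the separated molecules, unless something else is named. The step has a 19.0 kcal/mol barrier at B3LYP-D3(BJ)/def2-SVP in the gas phase, in electronic energy, above the separated molecules. The calculation finds a -3.7 kcal/mol reaction energy at B3LYP-D3(BJ)/def2-SVP in the gas phase, in electronic energy, between the separate, relaxed molecules of the two sides.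

What remains once the dispersion term is taken away? That level gives a 28.9 kcal/mol barrier at B3LYP/def2-SVP//B3LYP-D3(BJ)/def2-SVP in the gas phase, in electronic energy, above the separated molecules. Beside it stands a 5.6 kcal/mol reaction energy at B3LYP/def2-SVP//B3LYP-D3(BJ)/def2-SVP in the gas phase, in electronic energy, between the separate, relaxed molecules of the two sides. At B3LYP-D3(BJ)/def2-SVP, in electronic energy, the D3(BJ) dispersion term lowers the barrier, counted from the separated molecules, by 9.9 kcal/mol.

Which numbers come with another functional on the same basis set? Here the step has a 15.4 kcal/mol barrier at PBE0-D3(BJ)/def2-SVP//B3LYP-D3(BJ)/def2-SVP in the gas phase, in electronic energy, above the separated molecules. Its companion is a -12.6 kcal/mol reaction energy at PBE0-D3(BJ)/def2-SVP//B3LYP-D3(BJ)/def2-SVP in the gas phase, in electronic energy, between the separate, relaxed molecules of the two sides. Set against B3LYP-D3(BJ)/def2-SVP, PBE0-D3(BJ)/def2-SVP//B3LYP-D3(BJ)/def2-SVP lowers the barrier, counted from the separated molecules, by 3.6 kcal/mol; both barriers are in electronic energy in the gas phase.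

What if functional and basis set are both exchanged? The computed values are a 21.9 kcal/mol barrier at M06-2X/6-311+G(d,p)//B3LYP-D3(BJ)/def2-SVP in the gas phase, in electronic energy, above the separated molecules and, in a sentence of its own, the reaction side. For that side the calculation has a -6.3 kcal/mol reaction energy at M06-2X/6-311+G(d,p)//B3LYP-D3(BJ)/def2-SVP in the gas phase, in electronic energy, between the separate, relaxed molecules of the two sides. Set against B3LYP-D3(BJ)/def2-SVP, M06-2X/6-311+G(d,p)//B3LYP-D3(BJ)/def2-SVP raises the barrier, counted from the separated molecules, by 2.9 kcal/mol; both barriers are in electronic energy in the gas phase.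

And if the basis set alone is exchanged? The step then has an 18.2 kcal/mol barrier at B3LYP-D3(BJ)/6-31G(d)//B3LYP-D3(BJ)/def2-SVP in the gas phase, in electronic energy, above the separated molecules. With it comes a -4.0 kcal/mol reaction energy at B3LYP-D3(BJ)/6-31G(d)//B3LYP-D3(BJ)/def2-SVP in the gas phase, in electronic energy, between the separate, relaxed molecules of the two sides. Set against B3LYP-D3(BJ)/def2-SVP, B3LYP-D3(BJ)/6-31G(d)//B3LYP-D3(BJ)/def2-SVP moves the barrier, counted from the separated molecules, by 0.8 kcal/mol: the two values count as about the same; both barriers are in electronic energy in the gas phase.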